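`[N-:9]=[N+:8]=[O:4].C[C:5](C1CC1)=[CH2:1]`

We have two bonds to make in this step, O4-C1 and N9-C5, and the drawing asks us to break none outright: C1-C5 drops to a single bond, and O4-N8 drops to a single bond. Here is the step on the board: `[N-:9]=[N+:8]=[O:4].C[C:5](C1CC1)=[CH2:1]>>C[C@@:5]1(C2CC2)[N:9]=[N:8][O:4][CH2:1]1`. As drawn, from left to right, this step is a 1,3-dipolar cycloaddition of nitrous oxide to an alkene.

Let us read the two partners slowly. In `[N-:9]=[N+:8]=[O:4]` we have a chain of three atoms, N9, N8 and O4, with N8 in the middle. The drawing puts the formal positive charge on N8 and the formal negative charge on N9, and O4 carries no formal charge. In `C[C:5](C1CC1)=[CH2:1]` the double bond joins C1 to C5. C1 is a methylene end with two hydrogens. C5 carries a methyl group and a cyclopropyl group, and both stay attached to it on the right of the arrow.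

The ends of the chain are O4 and N9, and the ends of the double bond are C1 and C5. O4 goes to C1 and N9 goes to C5, so a ring closes. Walking round it on the right of the arrow, we pass O4, N8, N9, C5 and C1 and come back to O4: a ring of five atoms, with one oxygen, two nitrogens and two carbons. C5 now holds four different neighbours: the methyl group, the cyclopropyl group, N9 and C1.

We now need numbers, and a convention for them. For energies, unless something else is named, barriers are counted from the complex of the two partners and given in electronic energy, in the gas phase, at B3LYP-D3(BJ)/def2-SVP. For bonds, by bond order is meant the Wiberg bond order in the IAO basis.

Let us keep our eyes on O4-C1 and N9-C5: 3% into the stretch of the path in which the bonds change, the electronic energy at B3LYP-D3(BJ)/def2-SVP in the gas phase stands at 16.1 kcal/mol above the complex of the two partners; O4-C1 is 2.43 Å long (bond order 0.06), N9-C5 is 2.44 Å long (0.06).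

How high is the saddle point on this path? The calculation gives a barrier of 29.1 kcal/mol in electronic energy above the complex of the two partners at B3LYP-D3(BJ)/def2-SVP in the gas phase. Beside it stands a barrier of 33.2 kcal/mol in electronic energy above the complex of the two partners at ωB97M-V/def2-TZVP//B3LYP-D3(BJ)/def2-SVP in the gas phase.

Where does the transition state lie? 46% of the stretch of the path in which the bonds change lies before the transition state.

And how far have the new bonds come at that point? The two forming bonds have made 41% of their change in bond order at the transition state, on average: by that measure (under 40% early, over 60% late) it is central; where it lies on the way, in per cent of the stretch, is another measure. The path has a single stage.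

Now back to O4-C1 and N9-C5: 99% into the stretch of the path in which the bonds change, the electronic energy at B3LYP-D3(BJ)/def2-SVP in the gas phase stands at 1.8 kcal/mol above the complex of the two partners; O4-C1 is 1.52 Å long (bond order 0.89), N9-C5 is 1.58 Å long (0.89).

Note that the point at 99% of that stretch is not the path's end: its energy stands 4.7 kcal/mol above the minimum at the product end of the path. For the step as a whole we have a -2.9 kcal/mol reaction energy in electronic energy between the minima at the two ends of the path at B3LYP-D3(BJ)/def2-SVP in the gas phase.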